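`[CH:4]#[N+:5][CH2-:2].COC(=O)CC[C:1]#[CH:3]>>COC(=O)CC[C:1]1=[CH:3][CH2:2][N:5]=[CH:4]1`

`[CH:4]#[N+:5][CH2-:2].C[Si](C)(C)CC[C:1]#[CH:3]>>C[Si](C)(C)CC[C:1]1=[CH:3][CH2:2][N:5]=[CH:4]1`

The two reactions drawn here belong to one class: read from left to right, each is a 1,3-dipolar cycloaddition of a nitrile ylide to an alkyne.

Same in the (methoxycarbonyl)methyl member and the (trimethylsilyl)methyl member: the nitrile ylide, a chain of three atoms. C4 carries one hydrogen and is drawn triple-bonded to the positively charged N5; C2 is the negatively charged methylene end on the other side of N5. The partner in both is a terminal alkyne, with its hydrogen on C3 and a side chain on C1. Two bonds form, C4-C1 and C2-C3, and nothing is drawn as breaking. C1-C3, drawn triple in the alkyne, is drawn double in the product.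

Each product holds a five-membered ring with one nitrogen atom and no formal charges. Going round it: C1, C3, C2, N5, C4, with a double bond drawn between N5 and C4.

The side chain starts with a methylene on C1 in both members, and the changed group hangs on that methylene. In the (methoxycarbonyl)methyl member it is a methylene carrying a methyl ester; in the (trimethylsilyl)methyl member, a methylene carrying a silicon atom with three methyl groups. So the group stands two bonds from C1, not on a reacting atom but on a neighbour of one, and it stays on the ring's side chain in the product.

The geometries come from B3LYP-D3(BJ)/def2-SVP for both levels; both members' barriers are counted from the separated molecules; the kind of energy and the medium stay the same throughout: electronic energy, in the gas phase; gaps of 1.0 kcal/mol or less are left uncalled.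

The (methoxycarbonyl)methyl member's barrier stands at 6.3 kcal/mol and the (trimethylsilyl)methyl member's at 7.4 kcal/mol at B3LYP-D3(BJ)/def2-SVP; the gap is 1.1 kcal/mol, and the lower barrier is the (methoxycarbonyl)methyl member's.

The (methoxycarbonyl)methyl member comes to a barrier of 9.2 kcal/mol at ωB97M-V/def2-TZVP, the (trimethylsilyl)methyl member to one of 9.5 kcal/mol, a gap of 0.3 kcal/mol: too close to call.

Set against B3LYP-D3(BJ)/def2-SVP, ωB97M-V/def2-TZVP moves the (methoxycarbonyl)methyl member's barrier by +2.9 kcal/mol and the (trimethylsilyl)methyl member's by +2.1 kcal/mol: the gap (the (trimethylsilyl)methyl member's barrier less the (methoxycarbonyl)methyl member's) goes from +1.1 kcal/mol to +0.3 kcal/mol and so moves by 0.8 kcal/mol.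

Among 136 counted pairs that 153 reactions of the class form, barriers move by 2.8 kcal/mol in the median, gaps by 0.5 kcal/mol, each taken without its sign; in eight of ten pairs the gap moves by 0.7 kcal/mol at most; the order that is called at B3LYP-D3(BJ)/def2-SVP, in 99 pairs, stands at ωB97M-V/def2-TZVP in 71, is turned round in none and is too close to call in 28; the count holds this pair too.

If a further pair of this class is in question, the gap at ωB97M-V/def2-TZVP is estimated as the gap at B3LYP-D3(BJ)/def2-SVP, plus or minus 0.7 kcal/mol in eight cases of ten; against a gap's 0.5 kcal/mol, a barrier's own median move is 2.8 kcal/mol: twice as much or more; these numbers are on the change of level alone, not on how true either level is.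

This pair's gap moves by 0.8 kcal/mol, beyond the 0.7 kcal/mol that eight of ten keep; the (methoxycarbonyl)methyl member has the lower barrier at B3LYP-D3(BJ)/def2-SVP; at ωB97M-V/def2-TZVP the two are too close to call.

How often such an estimate holds was counted on some computed cases of the class; for further cases it may hold less often.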